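Start at the sugar ring of `CC(=C\C(=O)O[C@@H]1C[C@](C)(O)[C@H]2[C@H](O[C@@H]3O[C@H](CO)[C@@H](O)[C@H](O)[C@H]3O)OC=C[C@H]21)/C=[CH:3]/[C@:1]1([OH:8])[C@@:4]([OH:2])([CH3:6])[CH2:9][CH2:10][CH2:7][C:12]1([CH3:5])[CH3:11]`, with its hydroxyls and its hydroxymethyl arm. Its acetal carbon links through an oxygen to a fused pair of rings: an oxygen ring holding a carbon-carbon double bond, and a carbocycle bearing a methyl, a hydroxyl and an ester oxygen. OrbMol v2 (a neural network potential) provided the coordinates and energies. Walk on through the ester carbonyl and along the diene chain, past its methyl branch, until C3 lands on C1, the entry to the far ring. The step is a cyclohexane ring moving out of its chair. Its atoms run C1-C12-C7-C10-C9-C4 and back to C1. C1 holds the chain and hydroxyl O8. Its neighbour C4 holds hydroxyl O2 and methyl C6, and its other neighbour C12 holds the methyls C5 and C11. C7, C10 and C9 are plain methylene carbons, carrying only hydrogens. C3 on C1 is equatorial, O8 on C1 is axial, C5 on C12 is axial, C11 on C12 is equatorial, C6 on C4 is equatorial and O2 on C4 is axial in the starting chair. The path starts from this chair, which need not be the lower one. That leaves my questions. What shape does the ring reach at the far end of this path? How much pucker does it keep along the way? What does the climb cost, and where does the second minimum land? The two minima are a chair and a twist-boat. In the chair the total pucker of the ring is 0.57 Å, at the transition state 0.56 Å, in the twist-boat 0.73 Å. Numbers mean gas-phase electronic energy, counted from the starting minimum. The path takes a climb of 11.4 kcal/mol to the saddle point. One starting conformer underlies the barrier. The second minimum sits 7.1 kcal/mol above the first. The potential aims to copy ωB97M-V in def2-TZVPD. From its own well, the twist-boat pays 4.3 kcal/mol for the reverse step. Other ways out of this chair, and the other chair, were not computed.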